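`[CH:4]#[N+:5][S-:6].C[C:3](C)=[CH:9]c1cccnc1>>C[C:3]1(C)[CH:4]=[N:5][S:6][C@@H:9]1c1cccnc1`

`[CH:4]#[N+:5][S-:6].C[C:3](C)=[CH:9]C=O>>C[C:3]1(C)[CH:4]=[N:5][S:6][C@@H:9]1C=O`

The pair shown is made of two reactions of a single class: from left to right as drawn, a 1,3-dipolar cycloaddition of a nitrile sulfide to an alkene each time.

Same in both reactions: the left-hand side holds two molecules. One is the nitrile sulfide, the chain C4, N5, S6, with one hydrogen on C4, a formal plus on N5 and a formal minus on S6. The other is an alkene with the double bond C3-C9, two methyl groups on C3 and one hydrogen on C9. The right-hand side is a single molecule, a five-membered ring of C3, C4, N5, S6 and C9, with no formal charges. New on the right are C4-C3 and S6-C9. No bond is drawn as broken, but C3-C9 drops to a single bond, and C4-N5, drawn triple on the left, is drawn double on the right. Now the changed group: the 3-pyridyl member carries a 3-pyridyl group on C9, and the formyl member carries a formyl group on C9. On the left-hand side this group sits on the alkene carbon C9; on the right-hand side it sits on the ring atom C9, directly on an atom whose bonds change.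

Structures are not part of the comparison: reactants and products are the gas-phase ones in both media; the four reaction energies are electronic energies, computed at B3LYP-D3(BJ)/def2-SVP; for both members the reaction energy is taken between the separate, relaxed molecules of the two sides, right-hand side less left-hand side; lower means more negative or less positive, and a lower member is named only where the two differ by more than 1.0 kcal/mol.

For the reaction energy in the gas phase the calculation returns -43.4 kcal/mol for the 3-pyridyl member and -39.1 kcal/mol for the formyl member; the 3-pyridyl member's reaction energy is the lower of the two, by 4.3 kcal/mol.

The 3-pyridyl member has a reaction energy of -42.2 kcal/mol in a conductor-like polarizable continuum model of toluene, the formyl member one of -38.0 kcal/mol: the 3-pyridyl member is lower in reaction energy by 4.2 kcal/mol.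

On paper, the formyl member's reaction forwards and the 3-pyridyl member's backwards add up to an exchange, whose energy is the formyl member's reaction energy less the 3-pyridyl member's.

Between the gas phase and the conductor-like model of toluene the shifts in reaction energy are +1.2 kcal/mol for the 3-pyridyl member, +1.1 kcal/mol for the formyl member; the difference reads +4.3 kcal/mol in the gas phase and +4.2 kcal/mol in the conductor-like model of toluene and so changes by 0.1 kcal/mol.

For 1,131 pairs from 621 reactions of the class, a reaction energy shifts by 1.4 kcal/mol in the median, a difference by 0.4 kcal/mol (sizes only); eight in ten differences change by 0.8 kcal/mol at most; a lower member can be named in the gas phase in 879 pairs: in the conductor-like model of toluene the same member is lower in 854, the other in 1, and the call is too close in 24; this pair is part of that count.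

Given a further pair from this class, the difference in the gas phase serves as the estimate in the conductor-like model of toluene, to within 0.8 kcal/mol eight times out of ten; the ranking is kept in 854 of 879 ranked pairs; the 0.4 kcal/mol of a difference compares with 1.4 kcal/mol for a reaction energy on its own: at least double; the 0.8 kcal/mol reflects how the differences scatter, not how accurate the continuum model is.

This pair's own difference changes by 0.1 kcal/mol between the two settings, within the rule's 0.8 kcal/mol; the ranking is the same both times: the 3-pyridyl member lies lower in the gas phase and in the conductor-like model of toluene.

How often such an estimate holds was counted on some computed cases of the class; for further cases it may hold less often.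

On the same geometries the more reliable ωB97M-V/def2-TZVP gives gas-phase reaction energies of -51.4 kcal/mol for the 3-pyridyl member and -49.1 kcal/mol for the formyl member.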